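I start with the ring and what hangs on it: `C[C:6]1=[CH:2][C:8](=O)[C:1]1(C)C>>C[C:6]([CH:2]=[C:8]=O)=[C:1](C)C`. C1 carries two methyl groups. C6 carries one methyl group. C2 carries one hydrogen. C8 carries the carbonyl oxygen. The ring of the reactant has four atoms.

As drawn, from left to right, this step is an electrocyclic ring opening of a cyclobutenone to a vinylketene.

Now I commit to the bonds. C8-C1 breaks. C2-C6 drops to a single bond. C6-C1 rises to a double bond. C8-C2 rises to a double bond.

What will the climb cost? The forecaster reasoned that stretching C8-C1 would set the barrier. It expected relief of the four-membered ring to keep the barrier below a plain bond homolysis. It reasoned that the carbonyl lone pair could donate into the breaking bond. The two methyl groups on C1 should weaken that bond and favour alkene character at C1.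

And the end point? Opening the ring should favour the open form. The forecaster argued that giving up a single bond for a pi bond would cost energy. It thought that the ketene group would add to that cost. It expected the tetrasubstituted C6-C1 double bond and the conjugated ketene to offset much of that penalty. It concluded that the vinylketene should lie above the cyclobutenone.

I need fixed ground before any number. The level is ωB97M-V/def2-TZVP//B3LYP-D3(BJ)/def2-SVP in the gas phase and the energies are given in electronic energy, unless something else is named; a barrier is counted from the reactant at its lowest located minimum.

The calculation gives a 32.6 kcal/mol barrier in electronic energy above the reactant at its lowest located minimum at ωB97M-V/def2-TZVP//B3LYP-D3(BJ)/def2-SVP in the gas phase. The blind forecast of 30.0 kcal/mol for the barrier in electronic energy above the reactant at its lowest located minimum at ωB97M-V/def2-TZVP//B3LYP-D3(BJ)/def2-SVP in the gas phase lies 2.6 kcal/mol under the calculated value.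

Now, from where do I count? The minimum at the reactant end of the path is a zero of its own. It carries a 32.6 kcal/mol barrier in electronic energy above the minimum at the reactant end of the path at ωB97M-V/def2-TZVP//B3LYP-D3(BJ)/def2-SVP in the gas phase.

Next I keep the geometries and change the level. Keeping the structures of the saddle point and of the minima on both sides as B3LYP-D3(BJ)/def2-SVP gave them, the barrier in electronic energy above the reactant at its lowest located minimum in the gas phase is 29.1 kcal/mol at B3LYP-D3(BJ)/def2-SVP, 32.0 kcal/mol at M06-2X/6-311+G(d,p), 32.6 kcal/mol at M06-2X/6-31G(d), 33.1 kcal/mol at ωB97X-D/def2-TZVP and 32.6 kcal/mol at ωB97M-V/def2-TZVP.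

The level that made the geometries is my reference for the shifts. I take them one at a time. Set against B3LYP-D3(BJ)/def2-SVP, M06-2X/6-311+G(d,p)//B3LYP-D3(BJ)/def2-SVP raises the barrier, counted from the reactant at its lowest located minimum, by 2.9 kcal/mol, both in electronic energy in the gas phase. Then I turn to the next one: set against B3LYP-D3(BJ)/def2-SVP, M06-2X/6-31G(d)//B3LYP-D3(BJ)/def2-SVP raises the barrier, counted from the reactant at its lowest located minimum, by 3.5 kcal/mol, both in electronic energy in the gas phase. One more remains: set against B3LYP-D3(BJ)/def2-SVP, ωB97X-D/def2-TZVP//B3LYP-D3(BJ)/def2-SVP raises the barrier, counted from the reactant at its lowest located minimum, by 4.0 kcal/mol, both in electronic energy in the gas phase.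

Now where the step leads. The path closes with a reaction energy of 1.9 kcal/mol in electronic energy between the minima at the two ends of the path at B3LYP-D3(BJ)/def2-SVP in the gas phase. The calculation also has a reaction energy of 4.0 kcal/mol in electronic energy between the minima at the two ends of the path at ωB97M-V/def2-TZVP//B3LYP-D3(BJ)/def2-SVP in the gas phase. I write down a reaction energy of 4.0 kcal/mol in electronic energy between the separate, relaxed molecules of the two sides at ωB97M-V/def2-TZVP//B3LYP-D3(BJ)/def2-SVP in the gas phase. The blind forecast of 4.0 kcal/mol for the reaction energy in electronic energy between the separate, relaxed molecules of the two sides at ωB97M-V/def2-TZVP//B3LYP-D3(BJ)/def2-SVP in the gas phase is exactly the calculated value and counts as a hit.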